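`c1cc(SCc2cc[c:4]([I:1])cc2)ccn1.[Cu:3]<-1([N:2]2C(CCC2)=O)<-[n]2c(cc(C(C)(C)C)cc2)-c2cc(C(C)(C)C)cc[n]21`

Start with what stays put: the pyridine ring, the sulfur on its carbon para to the ring nitrogen, the methylene group joining that sulfur to the benzene ring, and the five-membered lactam ring holding N2 all come through this step untouched. Here is the whole step, with an aryl iodide and a copper complex on the left and a single copper species on the right: `c1cc(SCc2cc[c:4]([I:1])cc2)ccn1.[Cu:3]<-1([N:2]2C(CCC2)=O)<-[n]2c(cc(C(C)(C)C)cc2)-c2cc(C(C)(C)C)cc[n]21>>[Cu:3]<-1([I:1])([c:4]2ccc(CSc3ccncc3)cc2)(<-[n]2ccc(C(C)(C)C)cc2-c2cc(cc[n]21)C(C)(C)C)[N:2]1CCCC1=O`

What happens here is the cleavage of an aryl-halogen bond at a neutral copper complex, an oxidative addition. At the start Cu3 carries di-tert-butylbipyridine and a deprotonated pyrrolidinone. At the start the two drawn molecules lie together as one complex. At the start the aryl halide lies beside the complex and is not bound to Cu3, so the barrier holds its whole approach. As drawn, Cu3-C4 and Cu3-I1 form, and C4-I1 breaks. On the benzene ring, the methylene group sits para to C4. The source of the geometries and energies is OrbMol v2 (a neural network potential). All three points were computed with paired spins, as a singlet.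

The forecaster was given the structures, the type of step, the method and a remark on the start, but no number. The forecaster read Cu3 as an electron-rich centre, with the amidate on N2 acting as a strong donor that lifted the filled metal orbitals needed to push electrons into the antibonding orbital of C4-I1. The bipyridine, it reasoned, helped only a little and stayed on the metal throughout. Even so, the forecaster judged that copper resisted giving up further electrons, its d electrons being tightly held, and that the crowded product had nothing around it for extra stabilisation, so it expected a clearly uphill step, with the weak C4-I1 bond and the fairly strong new bonds to Cu3 paying back part of the cost. The benzylic thioether looked electronically neutral and the remote pyridyl sulfide looked like a spectator, though the forecaster allowed it some dispersion contact in the starting minimum, which would add slightly to the barrier. It pictured iodide beginning to separate as C4 moved onto the metal. The forecaster reasoned that an uphill step pointed to a late saddle, with Cu3-C4 almost formed and C4-I1 stretched well past its usual length.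

On to the calculation. OrbMol v2 aims to copy ωB97M-V/def2-TZVPD, and a small network taught at this level on like steps corrected the electronic energies. Zero-point energy is left out of the electronic energies. The zero is the starting form, in gas-phase electronic energy. The path crosses a saddle point 27.5 kcal/mol above the start. A single conformer and arrangement of the partners was followed, and a lower one may exist. The step ends 21.1 kcal/mol above its start. That leaves 6.4 kcal/mol for the reverse step. On the barrier the forecaster gave 27.0 kcal/mol, which is 0.5 kcal/mol too low. The guess for the end minus the start, 13.0 kcal/mol, turned out 8.1 kcal/mol too low.

Now the geometry. Cu3-C4 is 2.07 Å in the transition state and 1.90 Å at the end. For Cu3-C4 at the saddle point the guess stood at 2.00 Å, 0.07 Å too short. At the saddle point C4-I1 is 2.40 Å; it is 2.09 Å at the start and 3.07 Å at the end. For C4-I1 at the transition state the forecast was 2.45 Å, 0.05 Å too long. Cu3-I1 moves from 2.54 Å at the saddle to 2.51 Å at the end. Cu3-N2 is 1.97 Å at the saddle and 1.89 Å at the end. At the saddle point the angle C4-Cu3-I1 is 62°, at the end 87°. At the transition state the angle N2-Cu3-C4 is 93°, at the end 83°. One nitrogen of the chelating ligand is held only loosely by copper once this step has ended.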